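`c1coc([CH2:8][OH:7])n1.FC[CH:3]=[O:6]`

Notes to self, structures first. C8 is a carbinol carbon: it carries the hydroxyl oxygen O7 with H7, it carries H8, and it sits on the ring carbon of an oxazole between the ring oxygen and the ring nitrogen. C3 is an aldehyde carbon with O6 double-bonded to it, and next to it stands a methylene group that bears a fluorine.

The step as drawn: `c1coc([CH2:8][OH:7])n1.FC[CH:3]=[O:6]>>c1coc([CH:8]=[O:7])n1.FC[CH2:3][OH:6]`.

As drawn, from left to right, this step is an uncatalysed transfer of two hydrogens from an alcohol to a carbonyl group.

H8-C8 and O7-H7 break; H8-C3 and H7-O6 form. C8-O7 rises to a double bond and C3-O6 drops to a single bond.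

The forecaster pictured both hydrogens in flight at once in a ring-shaped transition state. That transition state should be poorly stabilized in the absence of a metal or acid to polarize the carbonyl. The forecaster reasoned that the oxazole ring would make C8 a worse hydride donor but would stabilize the developing aldehyde character. The forecaster thought that the fluorine would make C3 a better hydride acceptor and O6 a weaker base for the incoming proton. These effects should partly cancel. On the energy of the step, the forecaster reasoned that the product aldehyde would gain conjugation with the ring. It also argued that the fluorine would destabilize the starting carbonyl. Both effects should push the step toward the products.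

Convention from here on: the setting, unless another is named: electronic energy, ωB97M-V/def2-TZVP//B3LYP-D3(BJ)/def2-SVP, the gas phase, with a barrier measured from the separated molecules.

For the saddle point the calculation has a 29.7 kcal/mol barrier in electronic energy above the separated molecules at ωB97M-V/def2-TZVP//B3LYP-D3(BJ)/def2-SVP in the gas phase.

The blind forecast of 36.0 kcal/mol for the barrier in electronic energy above the separated molecules at ωB97M-V/def2-TZVP//B3LYP-D3(BJ)/def2-SVP in the gas phase came out 6.3 kcal/mol too high.

Next on the ladder of energies comes a 27.7 kcal/mol barrier in electronic energy with zero-point energy above the separated molecules at ωB97M-V/def2-TZVP//B3LYP-D3(BJ)/def2-SVP in the gas phase. Then there is a 26.5 kcal/mol barrier in enthalpy above the separated molecules at ωB97M-V/def2-TZVP//B3LYP-D3(BJ)/def2-SVP in the gas phase. The first free energy on the ladder is a 41.1 kcal/mol barrier in free energy (harmonic, 1 atm) above the separated molecules at ωB97M-V/def2-TZVP//B3LYP-D3(BJ)/def2-SVP in the gas phase.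

Grimme's treatment of low modes gives each vibration an entropy between that of a harmonic oscillator and that of a free rotor, closer to the rotor the softer the vibration, while zero-point energy and enthalpy stay harmonic.

That treatment brings a 41.3 kcal/mol barrier in free energy (low modes after Grimme, 1 atm) above the separated molecules at ωB97M-V/def2-TZVP//B3LYP-D3(BJ)/def2-SVP in the gas phase. The standard state comes last, with a 39.2 kcal/mol barrier in free energy (harmonic, 1 M) above the separated molecules at ωB97M-V/def2-TZVP//B3LYP-D3(BJ)/def2-SVP in the gas phase and a 39.5 kcal/mol barrier in free energy (low modes after Grimme, 1 M) above the separated molecules at ωB97M-V/def2-TZVP//B3LYP-D3(BJ)/def2-SVP in the gas phase.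

Where the count starts is a choice of its own. The other zero carries a 37.7 kcal/mol barrier in electronic energy above the complex of the two partners at ωB97M-V/def2-TZVP//B3LYP-D3(BJ)/def2-SVP in the gas phase. For free energy, that start carries a 34.9 kcal/mol barrier in free energy (harmonic, 1 M) above the complex of the two partners at ωB97M-V/def2-TZVP//B3LYP-D3(BJ)/def2-SVP in the gas phase. Counted from the complex of the two partners the barrier in electronic energy at B3LYP-D3(BJ)/def2-SVP in the gas phase is 13.4 kcal/mol higher than counted from the separated molecules. The depth of the complex is no sharp number here: in a double-zeta basis close partners borrow each other's basis functions, and that lowers both the complex and the transition state by a few kcal/mol against the separated molecules.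

Now where the step leads. The path ends with a reaction energy of 3.3 kcal/mol in electronic energy between the minima at the two ends of the path at ωB97M-V/def2-TZVP//B3LYP-D3(BJ)/def2-SVP in the gas phase. Its geometry level shows a reaction energy of 2.5 kcal/mol in electronic energy between the minima at the two ends of the path at B3LYP-D3(BJ)/def2-SVP in the gas phase. The relaxed molecules show a reaction energy of -1.3 kcal/mol in electronic energy between the separate, relaxed molecules of the two sides at ωB97M-V/def2-TZVP//B3LYP-D3(BJ)/def2-SVP in the gas phase.

The blind forecast of -6.0 kcal/mol for the reaction energy in electronic energy between the separate, relaxed molecules of the two sides at ωB97M-V/def2-TZVP//B3LYP-D3(BJ)/def2-SVP in the gas phase came out 4.7 kcal/mol too low.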